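The same two molecules, the diene `C[C:8](=[CH2:1])[C:2](F)=[CH2:6]` and the aldehyde `CC[CH:5]=[O:7]`, stand at the start of all four paths, and what differs between the paths is which end of the diene meets which atom of the aldehyde. The diene carries a methyl group on C8 and a fluorine on C2. C8 is bonded to the methylene carbon C1, C2 is bonded to the methylene carbon C6, and a single bond joins C8 to C2 as drawn. The aldehyde brings C5 and O7, joined by a double bond, with an ethyl group on C5. Two bonds form on every path, one to C5 and one to O7, and a new ring of six atoms closes.

Paths 1 and 2 pair the ends in one way: C1-C5 forms and C6-O7 forms, as in `C[C:8](=[CH2:1])[C:2](F)=[CH2:6].CC[CH:5]=[O:7]>>CC[C@H:5]1[CH2:1][C:8](C)=[C:2](F)[CH2:6][O:7]1`. The ring they give is `CC[C@H:5]1[CH2:1][C:8](C)=[C:2](F)[CH2:6][O:7]1`, where the fluorine-bearing C2 is bonded to C6, and C6 to O7. Paths 3 and 4 pair the ends the other way round: C6-C5 forms and C1-O7 forms, as in `C[C:8](=[CH2:1])[C:2](F)=[CH2:6].CC[CH:5]=[O:7]>>CC[C@H:5]1[CH2:6][C:2](F)=[C:8](C)[CH2:1][O:7]1`. Their ring is `CC[C@H:5]1[CH2:6][C:2](F)=[C:8](C)[CH2:1][O:7]1`, where the methyl-bearing C8 is bonded to C1, and C1 to O7. On all four paths C8-C2 rises to a double bond; C1-C8 drops to a single bond, as do C2-C6 and C5-O7. Each pairing also goes by two names: path 2 and path 4 are exo, path 1 and path 3 are endo.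

Four questions are open. How far have the two new bonds come at each transition state? Which of the two has come further? How high is each barrier above the common start? Does the reaction energy of each path go with its barrier?

The progress of the new bonds is read from bond orders, and the bond orders are of Wiberg's kind, in the IAO basis, at B3LYP-D3(BJ)/def2-SVP. For the barriers, what follows is electronic energy at ωB97M-V/def2-TZVP on geometries from B3LYP-D3(BJ)/def2-SVP in the gas phase wherever nothing else is named, with each barrier counted from the separated molecules.

Path 2 is exo. Here the methylene end beside the methyl-bearing carbon meets the aldehyde carbon, and the end beside the fluorine-bearing carbon meets oxygen. C1-C5 has made 49% of its change in bond order at the transition state of path 2, and C6-O7 has made 36% of its change in bond order. The structure has a synchronicity of 0.84 at the transition state of path 2. In the calculation, path 2 has a barrier on path 2 of 30.2 kcal/mol in electronic energy above the separated molecules at ωB97M-V/def2-TZVP//B3LYP-D3(BJ)/def2-SVP in the gas phase.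

Path 3 is endo and belongs to the other pairing: the end beside the fluorine-bearing carbon now meets the aldehyde carbon. C6-C5 has made 50% of its change in bond order at the transition state of path 3, and C1-O7 has made 34% of its change in bond order. The structure has a synchronicity of 0.81 at the transition state of path 3. The computed path 3 has a barrier on path 3 of 26.3 kcal/mol in electronic energy above the separated molecules at ωB97M-V/def2-TZVP//B3LYP-D3(BJ)/def2-SVP in the gas phase.

Path 4 joins the same atoms as path 3 and ends in the same ring, under the name exo. C6-C5 has made 49% of its change in bond order at the transition state of path 4, and C1-O7 has made 34% of its change in bond order. The structure has a synchronicity of 0.83 at the transition state of path 4. Path 4 has a barrier on path 4 of 27.6 kcal/mol in electronic energy above the separated molecules at ωB97M-V/def2-TZVP//B3LYP-D3(BJ)/def2-SVP in the gas phase.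

Path 1 returns to the atoms of path 2, under the name endo. C1-C5 has made 51% of its change in bond order at the transition state of path 1, and C6-O7 has made 34% of its change in bond order. The structure has a synchronicity of 0.79 at the transition state of path 1. Path 1 has a barrier on path 1 of 29.2 kcal/mol in electronic energy above the separated molecules at ωB97M-V/def2-TZVP//B3LYP-D3(BJ)/def2-SVP in the gas phase.

Now the verdict, with paths 3 and 4 set side by side. Path 3 is favoured over path 4, of the paths computed. From path 4 to path 3 the barrier in electronic energy above the separated molecules at ωB97M-V/def2-TZVP//B3LYP-D3(BJ)/def2-SVP in the gas phase goes down by 1.3 kcal/mol, from 27.6 kcal/mol to 26.3 kcal/mol. Across the two pairings, the barrier in electronic energy above the separated molecules at ωB97M-V/def2-TZVP//B3LYP-D3(BJ)/def2-SVP in the gas phase on path 2, 30.2 kcal/mol, is higher than that on path 3, 26.3 kcal/mol. For the series as a whole, the lowest barrier in electronic energy above the separated molecules at ωB97M-V/def2-TZVP//B3LYP-D3(BJ)/def2-SVP in the gas phase in the series is 26.3 kcal/mol, on path 3, and the barriers span a range of 3.9 kcal/mol between the lowest and the highest value of the barrier in electronic energy above the separated molecules at ωB97M-V/def2-TZVP//B3LYP-D3(BJ)/def2-SVP in the gas phase in the series.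

What of the transition states themselves? On the position of each saddle point along its path, the transition state is central in all four paths. For the two endo paths the new bonds can be set against each other. At the transition state of path 1, C6-O7 is less advanced than C1-C5, and at the transition state of path 3, C6-C5 is further along than C1-O7.

Last come the products. The endo and exo paths of one pairing share a ring, and the two pairings end in different rings. In rising order of the reaction energy in electronic energy between the separate, relaxed molecules of the two sides at ωB97M-V/def2-TZVP//B3LYP-D3(BJ)/def2-SVP in the gas phase: path 3, -27.4 kcal/mol, and path 4, -27.4 kcal/mol, about the same; path 1, -26.1 kcal/mol, and path 2, -26.1 kcal/mol, about the same. Does the reaction energy go along with the barrier here?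

Among the four paths, in every pair that differs in both, the lower barrier in electronic energy above the separated molecules at ωB97M-V/def2-TZVP//B3LYP-D3(BJ)/def2-SVP in the gas phase goes with the lower reaction energy between the separate, relaxed molecules of the two sides; in one further pair the barrier differs though the reaction energy does not.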